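The reaction is `O=[C:7](C(F)(F)F)[O-:2].C/C=C/[CH2:4][Br:5]>>C/C=C/[CH2:4][O:2][C:7](=O)C(F)(F)F.[Br-:5]`. In the anion `O=[C:7]([O-:2])C(F)(F)F` the oxygen O2 carries the formal negative charge and is bonded to the carbonyl carbon C7, which also bears a trifluoromethyl group. In the bromide `C/C=C/[CH2:4][Br:5]` the carbon C4 is a methylene group: it holds Br5, two hydrogens and one carbon of the neighbouring double bond, whose other end carries a methyl group. As drawn, O2-C4 forms and C4-Br5 breaks in the same step, giving the ester `C/C=C/COC(=O)C(F)(F)F` and free bromide.

The forecaster pictured an attack of O2 on C4 from the side opposite Br5. The forecaster reasoned that a primary carbon next to a double bond should react readily. It reasoned that the trifluoromethyl group should spread the charge of the anion and make O2 a poor donor, which would push the climb up again. On the energy balance, the forecaster expected a release of energy because a carbon-oxygen bond would replace a weaker carbon-bromine bond, and it thought the gain would be limited by the low basicity of the anion.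

A convention is needed at this point: unless something else is named, an energy here is an electronic energy at ωB97M-V/def2-TZVP on geometries from B3LYP-D3(BJ)/ma-def2-SVP (with p functions on hydrogen) in a conductor-like polarizable continuum model of acetonitrile, and a barrier is counted from the separated molecules; the geometries were optimised in that medium too. For the saddle point the calculation gives a barrier of 12.7 kcal/mol in electronic energy above the separated molecules at ωB97M-V/def2-TZVP//B3LYP-D3(BJ)/ma-def2-SVP (with p functions on hydrogen) in a conductor-like polarizable continuum model of acetonitrile. Regarding this climb, the blind forecast of 21.0 kcal/mol for the barrier in electronic energy above the separated molecules at ωB97M-V/def2-TZVP//B3LYP-D3(BJ)/ma-def2-SVP (with p functions on hydrogen) in a conductor-like polarizable continuum model of acetonitrile was 8.3 kcal/mol too high. The two sides of the equation are separated by a reaction energy of -10.4 kcal/mol in electronic energy between the separate, relaxed molecules of the two sides at ωB97M-V/def2-TZVP//B3LYP-D3(BJ)/ma-def2-SVP (with p functions on hydrogen) in a conductor-like polarizable continuum model of acetonitrile. The blind forecast of -9.0 kcal/mol for the reaction energy in electronic energy between the separate, relaxed molecules of the two sides at ωB97M-V/def2-TZVP//B3LYP-D3(BJ)/ma-def2-SVP (with p functions on hydrogen) in a conductor-like polarizable continuum model of acetonitrile was 1.4 kcal/mol too high, which counts as a hit.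

The same saddle point can be quoted in other kinds of energy. Zero-point energy is the vibrational energy that a molecule keeps even in its lowest vibrational state. With that term included, going from electronic energy to electronic energy with zero-point energy at B3LYP-D3(BJ)/ma-def2-SVP (with p functions on hydrogen) in a conductor-like polarizable continuum model of acetonitrile moves the barrier, counted from the separated molecules, by 0.0 kcal/mol, which counts as about the same. For the thermal step that comes next, going from electronic energy to enthalpy at B3LYP-D3(BJ)/ma-def2-SVP (with p functions on hydrogen) in a conductor-like polarizable continuum model of acetonitrile moves the barrier, counted from the separated molecules, by 0.5 kcal/mol, which counts as about the same. The free energy is a different matter: going from electronic energy to free energy (harmonic, 1 atm) at B3LYP-D3(BJ)/ma-def2-SVP (with p functions on hydrogen) in a conductor-like polarizable continuum model of acetonitrile raises the barrier, counted from the separated molecules, by 9.6 kcal/mol. The saddle point then stands at a barrier of 22.3 kcal/mol in free energy (harmonic, 1 atm) above the separated molecules at ωB97M-V/def2-TZVP//B3LYP-D3(BJ)/ma-def2-SVP (with p functions on hydrogen) in a conductor-like polarizable continuum model of acetonitrile. Treating the low modes after Grimme yields a barrier of 24.6 kcal/mol in free energy (low modes after Grimme, 1 atm) above the separated molecules at ωB97M-V/def2-TZVP//B3LYP-D3(BJ)/ma-def2-SVP (with p functions on hydrogen) in a conductor-like polarizable continuum model of acetonitrile. Changing the standard state of the harmonic value leads to a barrier of 20.4 kcal/mol in free energy (harmonic, 1 M) above the separated molecules at ωB97M-V/def2-TZVP//B3LYP-D3(BJ)/ma-def2-SVP (with p functions on hydrogen) in a conductor-like polarizable continuum model of acetonitrile.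

The remaining choice is the starting point of the count. Anion and bromide can first form a complex, and from there the optimised structures define a barrier of 16.8 kcal/mol in electronic energy above the complex of the two partners at ωB97M-V/def2-TZVP//B3LYP-D3(BJ)/ma-def2-SVP (with p functions on hydrogen) in a conductor-like polarizable continuum model of acetonitrile. In free energy the same zero gives a barrier of 16.4 kcal/mol in free energy (harmonic, 1 atm) above the complex of the two partners at ωB97M-V/def2-TZVP//B3LYP-D3(BJ)/ma-def2-SVP (with p functions on hydrogen) in a conductor-like polarizable continuum model of acetonitrile. At the level of the geometries, counted from the complex of the two partners the barrier in electronic energy at B3LYP-D3(BJ)/ma-def2-SVP (with p functions on hydrogen) in a conductor-like polarizable continuum model of acetonitrile is 3.3 kcal/mol higher than counted from the separated molecules. Keep basis-set superposition in mind: with a double-zeta basis, partners that sit close use each other's basis functions, so the complex and the saddle point both come out a few kcal/mol too low relative to the separated molecules.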